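Question: which bonds does the step `C[c:4]1c(=O)o[cH:7][cH:1][cH:9]1.CO[C:8]#[CH:3]>>CO[C:8]1=[CH:3][C@@:4]2(C)C(=O)O[C@@H:7]1[CH:1]=[CH:9]2` make, between which labelled atoms, and what does it build from its two molecules?

In the pyrone `C[c:4]1[cH:9][cH:1][cH:7]oc1=O`, a methyl group sits on C4, which is also bonded to the ring carbonyl carbon, and the ring oxygen sits on C7, which carries a hydrogen. In the alkyne `[CH:3]#[C:8]OC`, a methoxy group sits on C8, and C3 carries a hydrogen.

The step drawn here, read from left to right, is a Diels-Alder reaction of a 2-pyrone with an alkyne.

The product `CO[C:8]1=[CH:3][C@:4]2(C)[CH:9]=[CH:1][C@H:7]1OC2=O` holds two new bonds, C4-C3 and C7-C8. The ring carbon with the methyl group is joined to the alkyne carbon with the hydrogen, and the ring carbon with the ring oxygen is joined to the alkyne carbon with the methoxy group. No bond between two atoms is gone. C3-C8, drawn triple in the alkyne, is drawn double in the product. With the pyrone drawn with localised double bonds, C4-C9 and C1-C7 each drop to a single bond, and C9-C1 rises to a double bond. C4 carries four carbons in the product: the methyl carbon, the carbonyl carbon, C9 and C3. C7 carries its hydrogen, the ring oxygen, C1 and C8. The product is a bicyclic lactone in which three bridges of two atoms each link C4 and C7: the carbonyl carbon with the ring oxygen, C3 with C8, and C9 with C1.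

The comparison is of electronic energies in the gas phase; only the level of the energy changes: the geometries are those of B3LYP-D3(BJ)/def2-SVP; reaction energies are differences between the separate, relaxed molecules of the two sides. For this step the calculation gives a reaction energy of -44.9 kcal/mol at B3LYP-D3(BJ)/def2-SVP and of -38.4 kcal/mol at B3LYP-D3(BJ)/def2-TZVP: the reaction energy shifts by +6.5 kcal/mol. For this class (389 counted steps), the median shift is +7.0 kcal/mol and eight of ten fall between +6.3 kcal/mol and +8.0 kcal/mol; this step is among those counted and lies inside that span. For a further step of this class, the estimate of the reaction energy at B3LYP-D3(BJ)/def2-TZVP is the value at B3LYP-D3(BJ)/def2-SVP plus 7.0 kcal/mol, give or take 1.0 kcal/mol, as far as that span reaches from the median; what the margin covers is the shift's spread among the counted steps, not the error of either level. For this step the rule yields -44.9 kcal/mol plus 7.0 kcal/mol, that is -37.9 kcal/mol; at B3LYP-D3(BJ)/def2-TZVP the calculation gives -38.4 kcal/mol; the difference, 0.5 kcal/mol, is inside the margin. This step's reaction energy is better taken from ωB97M-V/def2-TZVP, which on the same geometries gives -48.3 kcal/mol.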